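Look at `c1ccc(C[C@H:4]2[CH:2]=[CH:6][CH2:8]2)cc1` with me. You see a four-membered ring with one double bond, C2-C6. A benzyl group stands on C4, the ring carbon next to C2, and C8, the other saturated ring carbon, is a plain methylene. Which bond goes? Compare the product, `c1ccc(C/[CH:4]=[CH:2]/[CH:6]=[CH2:8])cc1`, and you see that the ring has opened. C4-C8 breaks. C4-C2 rises to a double bond, C6-C8 rises to a double bond too, and C2-C6 drops to a single bond. The benzyl group now stands on C4, at one end of a chain of four carbons running C4, C2, C6, C8, and C8 is the methylene at the other end.

How high is the saddle point between these two structures? And how much does that number depend on the level you use? The saddle point and the minima on both sides were optimised at B3LYP-D3(BJ)/def2-SVP, and every other level you meet today is a single point on those geometries. Unless something else is named, an energy here is an electronic energy at B3LYP-D3(BJ)/def2-SVP in the gas phase, and a barrier is counted from the reactant at its lowest located minimum. The ring opening carries a barrier of 33.4 kcal/mol in electronic energy above the reactant at its lowest located minimum at B3LYP-D3(BJ)/def2-SVP in the gas phase.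

Which level comes next? Start with the one that keeps the name in front and swaps the basis set. There the step has a barrier of 33.4 kcal/mol in electronic energy above the reactant at its lowest located minimum at B3LYP-D3(BJ)/6-31G(d)//B3LYP-D3(BJ)/def2-SVP in the gas phase. Now the basis set stays as in the geometry's level, and the name in front of it changes. On those geometries the step has a barrier of 36.9 kcal/mol in electronic energy above the reactant at its lowest located minimum at PBE0-D3(BJ)/def2-SVP//B3LYP-D3(BJ)/def2-SVP in the gas phase. And the third name? The ring opening then carries a barrier of 38.8 kcal/mol in electronic energy above the reactant at its lowest located minimum at ωB97X-D/def2-SVP//B3LYP-D3(BJ)/def2-SVP in the gas phase.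

Now the two ends of the step: what lies between `C1=C[C@H](Cc2ccccc2)C1` and `C=C/C=C/Cc1ccccc1`? For the ring opening the calculation returns a reaction energy in electronic energy between the separate, relaxed molecules of the two sides at B3LYP-D3(BJ)/def2-SVP in the gas phase that comes to -12.9 kcal/mol. Taking the levels in the same order, you next have a reaction energy in electronic energy between the separate, relaxed molecules of the two sides at B3LYP-D3(BJ)/6-31G(d)//B3LYP-D3(BJ)/def2-SVP in the gas phase that comes to -12.6 kcal/mol. Then comes a reaction energy in electronic energy between the separate, relaxed molecules of the two sides at PBE0-D3(BJ)/def2-SVP//B3LYP-D3(BJ)/def2-SVP in the gas phase that comes to -7.3 kcal/mol. The third name brings a reaction energy in electronic energy between the separate, relaxed molecules of the two sides at ωB97X-D/def2-SVP//B3LYP-D3(BJ)/def2-SVP in the gas phase that comes to -7.1 kcal/mol.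

Back to the barrier: how far does each single point stand from the geometry's own level? Keep the same order. In electronic energy in the gas phase, the change from B3LYP-D3(BJ)/def2-SVP to B3LYP-D3(BJ)/6-31G(d)//B3LYP-D3(BJ)/def2-SVP moves the barrier, counted from the reactant at its lowest located minimum, by 0.0 kcal/mol, which counts as about the same. Next in line, in electronic energy in the gas phase, the change from B3LYP-D3(BJ)/def2-SVP to PBE0-D3(BJ)/def2-SVP//B3LYP-D3(BJ)/def2-SVP raises the barrier, counted from the reactant at its lowest located minimum, by 3.5 kcal/mol. And for the third name, in electronic energy in the gas phase, the change from B3LYP-D3(BJ)/def2-SVP to ωB97X-D/def2-SVP//B3LYP-D3(BJ)/def2-SVP raises the barrier, counted from the reactant at its lowest located minimum, by 5.4 kcal/mol. Outside that comparison, ωB97M-V/def2-TZVP, which benchmarks usually find more accurate, gives this step a reaction energy of -9.8 kcal/mol on the same geometries. ωB97X-D/def2-SVP puts the barriers of this class too high, and here B3LYP-D3(BJ)/def2-SVP happens to be the better guide: in the gas phase it gives this step an electronic barrier of 33.4 kcal/mol above the reactant at its lowest located minimum.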